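We put the reaction on the whiteboard as drawn: `[O-][C@H:6]([CH2:2][CH:3]=[CH2:7])[CH:1]=[CH2:5]>>[O-]/[CH:6]=[CH:1]\[CH2:5][CH2:7][CH:3]=[CH2:2]`. The reactant is an open chain with an alkoxide carbon that bears a vinyl group on one side and an allyl group on the other; the product is an enolate with a butenyl chain behind it. C7-C5 forms and C2-C6 breaks. Which has come furthest at the transition state, the bond between the alkoxide carbon and the allyl methylene or the bond between the two terminal alkene carbons?

At the transition state the reacting atoms close a ring of six atoms, a chair.

In the order reactant end of the path, transition state, product end, the bonds that change have these Wiberg orders (IAO basis, at B3LYP-D3(BJ)/def2-SVP): C7-C5 0.00, 0.05, 0.98; C2-C6 0.86, 0.40, 0.00; C3-C2 1.05, 1.25, 1.95; C6-C1 0.94, 1.03, 1.55; C7-C3 1.93, 1.76, 1.04; C1-C5 1.95, 1.85, 1.04.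

C2-C6 joins the carbon that bears the oxygen to the methylene of the allyl group, C7-C5 joins the two methylene ends of the alkenes, and of the bonds that form or break, C2-C6, which breaks, has come furthest at the transition state, 54% of its change in bond order, and C7-C5, which forms, least, 5%. C2-C6 makes up 53% of the stretching of the two forming and breaking bonds in the transition state's imaginary mode (112i cm-1): the largest share.

The IAO charges on the labelled atoms, at B3LYP-D3(BJ)/def2-SVP, in e, again at the reactant end of the path, the transition state and the product end: C7 -0.36, -0.41, -0.23; C3 -0.08, -0.10, -0.10; C2 -0.28, -0.40, -0.35; C6 0.18, 0.20, 0.14; C1 -0.15, -0.15, -0.41; C5 -0.35, -0.34, -0.21.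

C2 is the allyl methylene, with the alkoxide carbon C6 on one side of it and the alkene carbon C3 on the other, and on the way to the transition state C2 has become more negative by 0.12 e: the largest such shift among the labelled atoms. Taken together, the labelled atoms bear more charge, whatever its sign, at the transition state than at either end of the path.

At that same methylene carbon two of the changing bonds end, the one to C6 and the one to C3. Added up over the changing bonds that end at one atom, the Wiberg orders at the reactant end of the path, at the transition state and at the product end come to: C2 (C2-C6 and C3-C2): 1.91, 1.65, 1.95, lowest at the transition state.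

For this passage from the alkoxide to the enolate we have from the calculation a barrier in electronic energy above the reactant at its lowest located minimum at ωB97M-V/def2-TZVP//B3LYP-D3(BJ)/def2-SVP in the gas phase that comes to 12.8 kcal/mol.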